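Start with what you can read off the drawing: `Br[C:1]([CH:4]=[CH2:8])=[CH2:7].C/[N:5]=[CH:9]/C1CC1>>C[N:5]1[CH2:7][C:1](Br)=[CH:4][CH2:8][C@H:9]1C1CC1`. The bromine stands on C1, an inner carbon of the chain, and C4 is the other inner carbon. The two ends, C7 and C8, are methylene groups. In the other molecule, a methyl group sits on N5 and a cyclopropyl group on C9.

Which bonds must change? C7-N5 forms and C8-C9 forms. C1-C7 drops to a single bond, C8-C4 drops to a single bond, C9-N5 drops to a single bond, and C4-C1 rises to a double bond. The drawn product is a six-membered ring. The step drawn here, read from left to right, is a hetero-Diels-Alder reaction of a diene with a heterodienophile.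

How high should the barrier be? The forecaster reasoned that a neutral carbon-nitrogen double bond would be a reluctant two-atom partner. The forecaster argued that the methyl and cyclopropyl groups would raise the energy of its empty orbital. Poor donor-acceptor matching with the diene was expected. The bromine was expected to be too weak and mixed an influence to compensate. The diene would also have to reach its cisoid form. The forecaster concluded that the barrier should stand above that of a simple hydrocarbon cycloaddition.

And the energy released? The forecaster reasoned that two pi bonds would be traded for two sigma bonds, with one new pi bond remaining. It expected a clearly downhill step. The forecaster judged that the strong carbon-nitrogen pi bond would trim the release against an all-carbon case.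

Now to the calculation. The setting, unless another is named: electronic energy, ωB97M-V/def2-TZVP//B3LYP-D3(BJ)/def2-SVP, the gas phase, with a barrier measured from the separated molecules. You start from a 23.6 kcal/mol barrier in electronic energy above the separated molecules at ωB97M-V/def2-TZVP//B3LYP-D3(BJ)/def2-SVP in the gas phase. The blind forecast of 27.0 kcal/mol for the barrier in electronic energy above the separated molecules at ωB97M-V/def2-TZVP//B3LYP-D3(BJ)/def2-SVP in the gas phase came out 3.4 kcal/mol too high.

Now walk through the kinds of energy. Take zero-point energy on board and you arrive at a 25.5 kcal/mol barrier in electronic energy with zero-point energy above the separated molecules at ωB97M-V/def2-TZVP//B3LYP-D3(BJ)/def2-SVP in the gas phase. The next rung is a 24.9 kcal/mol barrier in enthalpy above the separated molecules at ωB97M-V/def2-TZVP//B3LYP-D3(BJ)/def2-SVP in the gas phase.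

What is the free energy of activation? It is the quantity in the exponent of the rate equation for a step.

The harmonic treatment gives a 38.7 kcal/mol barrier in free energy (harmonic, 1 atm) above the separated molecules at ωB97M-V/def2-TZVP//B3LYP-D3(BJ)/def2-SVP in the gas phase. Switch the treatment of the low modes and you read a 39.3 kcal/mol barrier in free energy (low modes after Grimme, 1 atm) above the separated molecules at ωB97M-V/def2-TZVP//B3LYP-D3(BJ)/def2-SVP in the gas phase. Switch the standard state as well and you find a 37.4 kcal/mol barrier in free energy (low modes after Grimme, 1 M) above the separated molecules at ωB97M-V/def2-TZVP//B3LYP-D3(BJ)/def2-SVP in the gas phase.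

Now keep the geometries and change the method. With the saddle point and the minima on both sides kept as optimised at B3LYP-D3(BJ)/def2-SVP, the barrier in electronic energy above the separated molecules in the gas phase comes to 17.0 kcal/mol at B3LYP-D3(BJ)/def2-SVP, 17.7 kcal/mol at B3LYP-D3(BJ)/6-31G(d), 19.6 kcal/mol at M06-2X/6-31G(d), 14.8 kcal/mol at PBE0-D3(BJ)/def2-SVP and 23.6 kcal/mol at ωB97M-V/def2-TZVP.

What does a continuum solvent do? At B3LYP-D3(BJ)/def2-SVP, in electronic energy, the SMD (solvation model based on density) continuum model of acetonitrile in place of the gas phase moves the barrier, counted from the separated molecules, by 0.2 kcal/mol: the two values count as about the same. For the second solvent, at B3LYP-D3(BJ)/def2-SVP, in electronic energy, the SMD (solvation model based on density) continuum model of toluene in place of the gas phase moves the barrier, counted from the separated molecules, by 0.0 kcal/mol: the two values count as about the same.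

Where does the step lead? The path ends with a reaction energy that comes to -31.5 kcal/mol in electronic energy between the minima at the two ends of the path at ωB97M-V/def2-TZVP//B3LYP-D3(BJ)/def2-SVP in the gas phase. You can also quote a reaction energy that comes to -34.0 kcal/mol in electronic energy between the separate, relaxed molecules of the two sides at ωB97M-V/def2-TZVP//B3LYP-D3(BJ)/def2-SVP in the gas phase. The blind forecast of -28.0 kcal/mol for the reaction energy in electronic energy between the separate, relaxed molecules of the two sides at ωB97M-V/def2-TZVP//B3LYP-D3(BJ)/def2-SVP in the gas phase came out 6.0 kcal/mol too high.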